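Start with what the forecaster could see: the two structures, the bonds that change, the level and the medium. What it could not see was any number of the calculation. Here is the step: `COC(=O)[N:2]=[N+:1]=[N-:8].CC(=O)N[CH:3]=[CH2:4]>>COC(=O)[N:2]1[N:1]=[N:8][C@H:3](NC(C)=O)[CH2:4]1`. The step drawn here, read from left to right, is a 1,3-dipolar cycloaddition of an azide to an alkene. Partner A is `COC(=O)[N:2]=[N+:1]=[N-:8]`, which bears N1, N2 and N8, and partner B is `[CH2:4]=[CH:3]NC(C)=O`, which bears C3 and C4.

So what can you read off the drawing? N2 carries the methoxycarbonyl group, and N8 is the terminal nitrogen of the chain. C3 carries the acetamido group, and C4 is the terminal carbon. Two new bonds form, N2-C4 and N8-C3, and the product holds a five-membered ring of N2, N1, N8, C3 and C4. C4-C3 drops to a single bond, and N2-N1 drops to a single bond as well.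

What would you make of that with no computer at hand? The forecaster reasoned that the group on N2 would draw density out of the azide and lower its empty orbital. It reasoned that the nitrogen on C3 would push density into the alkene and raise its filled orbital, with the weight on C4. Two partners matched like this should need less of a climb than a plain azide and a plain alkene. Still, the forecaster argued that the azide would have to pay for bending.

And the lengths at the saddle point? The main orbital interaction was thought to join C4 to N2, so N2-C4 should be the shorter of the two. The forecaster reasoned that N8-C3 would lag because the acetamido group on C3 would hinder the approach and hold less of the filled orbital. Both distances should stay well beyond their final lengths, with the ring still open. The forecaster concluded that the transition state would be early.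

Now open the calculation. The saddle point comes with a single imaginary frequency of 366i cm-1. Look at the new bond on C4: the optimised structure has an N2-C4 distance of 2.07 Å at the transition state. The forecast of 2.10 Å for N2-C4 came out 0.03 Å too long, which counts as a hit. Over at C3, the same structure has an N8-C3 distance of 2.24 Å. The forecast of 2.40 Å for N8-C3 came out 0.16 Å too long. For comparison, the path closes with an N2-C4 distance of 1.46 Å at the product end of the path and an N8-C3 distance of 1.50 Å.

How high is the climb? For the energies, the setting, unless another is named: electronic energy, ωB97X-D/def2-TZVP//B3LYP-D3(BJ)/def2-SVP, the gas phase, with a barrier measured from the separated molecules. Across the levels tried, the barrier in electronic energy above the separated molecules in the gas phase, always with the saddle point and the minima on both sides as optimised at B3LYP-D3(BJ)/def2-SVP, comes to 17.6 kcal/mol at B3LYP-D3(BJ)/def2-SVP, 22.5 kcal/mol at B3LYP/6-31G(d), 16.0 kcal/mol at B3LYP-D3(BJ)/6-31G(d), 23.7 kcal/mol at ωB97X-D/6-311+G(d,p) and 26.5 kcal/mol at ωB97X-D/def2-TZVP. The blind forecast of 14.0 kcal/mol for the barrier in electronic energy above the separated molecules at ωB97X-D/def2-TZVP//B3LYP-D3(BJ)/def2-SVP in the gas phase came out 12.5 kcal/mol too low.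

Where does the energy of the climb go? The 26.8 kcal/mol of electronic energy to distort partner A, the 7.1 kcal/mol of electronic energy to distort partner B and the electronic interaction energy of -16.3 kcal/mol between them add up to the barrier of 17.6 kcal/mol in electronic energy above the separated molecules at B3LYP-D3(BJ)/def2-SVP in the gas phase. What does a continuum around the molecules do to it? The barrier, counted from the separated molecules, rises by 1.1 kcal/mol on the way from the gas phase into a conductor-like polarizable continuum model of acetonitrile, at B3LYP-D3(BJ)/def2-SVP, in electronic energy. With the other solvent, the barrier, counted from the separated molecules, moves by 0.6 kcal/mol on the way from the gas phase into a conductor-like polarizable continuum model of toluene, at B3LYP-D3(BJ)/def2-SVP, in electronic energy: the two values count as about the same. And the whole step? It comes with a -25.8 kcal/mol reaction energy at ωB97X-D/def2-TZVP//B3LYP-D3(BJ)/def2-SVP in the gas phase, in electronic energy, between the separate, relaxed molecules of the two sides.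

One word on terms for the last question: the bond orders are of Wiberg's kind, in the IAO basis and the charges are IAO charges, at B3LYP-D3(BJ)/def2-SVP. The two forming bonds stand at a bond order of 0.36 for N2-C4 at the transition state and a bond order of 0.31 for N8-C3. Of the bonds already present, the structure has a bond order of 1.33 for N2-N1, a bond order of 1.48 for C4-C3 and a bond order of 2.13 for N1-N8. How far along is that? Counted as progress, N2-C4 has made 37% of its change in bond order, and N8-C3 has made 33% of its change in bond order. On average the two forming bonds stand at 35% of their change in bond order. The blind forecast that the transition state would be early holds: the saddle point is early.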